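As drawn, a methyl ester group and a methyl group sit on the reacting atoms of one molecule, and an oxazole ring sits on a reacting atom of the other: `COC(=O)[C:7]#[N+:4][N-:1]C.c1coc([CH:3]=[O:5])n1>>COC(=O)[C:7]1=[N:4][N:1](C)[C@H:3](c2ncco2)[O:5]1`. As drawn, from left to right, this step is a 1,3-dipolar cycloaddition of a nitrile imine to a carbonyl group.

On the left stands the nitrile imine `COC(=O)[C:7]#[N+:4][N-:1]C`. Its carbon end, C7, bears the methyl ester group through the ester's carbonyl carbon and is drawn with a triple bond to N4. N4 carries the formal positive charge and is bonded to N1, which carries the formal negative charge and a methyl group. The chain of C7, N4 and N1 thus has a substituent on each of its two ends. Its partner is the aldehyde `c1coc([CH:3]=[O:5])n1`. C3 is the aldehyde carbon: it bears one hydrogen, a double bond to O5, and the oxazole ring, attached through the ring carbon that lies between the ring oxygen and the ring nitrogen. O5 is bonded to C3 alone.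

Two bonds form in this step, each joining one end of the chain to one atom of the aldehyde group: C7-O5 links the ester-bearing carbon to the aldehyde oxygen, and N1-C3 links the methylated nitrogen to the aldehyde carbon. O5-C3 drops to a single bond. C7-N4, triple as drawn in the nitrile imine, stands as a double bond in the product. At the saddle point the reacting atoms form a ring of five atoms. The product `COC(=O)[C:7]1=[N:4][N:1](C)[C@H:3](c2ncco2)[O:5]1` holds a new five-membered ring of C7, N4, N1, C3 and O5, with the formal charges gone; C3, a stereocentre as drawn, bears hydrogen and the oxazole ring.

B3LYP-D3(BJ)/def2-SVP, gas phase, for energies, geometries and harmonic frequencies alike; in this class two molecules meet at the saddle point, and both barriers count from the separated molecules. Zero-point energy is what a molecule's vibrations keep at absolute zero; a barrier takes in its change from starting point to saddle point. 2.2 kcal/mol in electronic energy, 2.9 kcal/mol with zero-point energy: a correction of +0.7 kcal/mol. 39 reactions counted for the class: a median correction of +1.4 kcal/mol, four in five between +0.8 kcal/mol and +1.9 kcal/mol. What to try on a further reaction of the class: add 1.4 kcal/mol, allow a margin of 0.6 kcal/mol; at least four cases in five stayed inside that. This reaction's own sum, 3.6 kcal/mol, misses the computed 2.9 kcal/mol by 0.7 kcal/mol: outside the margin.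

How often such an estimate holds was counted on some computed cases of the class; for further cases it may hold less often.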